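In `CC(=O)[CH:9]=[N+:8]=[N-:6]` the carbon C9 carries one hydrogen and an acetyl group, and it is bonded to N8, with N6 at the end of the chain. In `C[C:7](Oc1ccccc1)=[CH2:2]` the carbon C7 carries a methyl group and a phenoxy group, bonded through its oxygen, while C2 is a methylene end.

What do these two molecules become? Drawn as one step, they join into a single ring: `CC(=O)[CH:9]=[N+:8]=[N-:6].C[C:7](Oc1ccccc1)=[CH2:2]>>CC(=O)[C@@H:9]1[N:8]=[N:6][C@@:7](C)(Oc2ccccc2)[CH2:2]1`.

As drawn, from left to right, this step is a 1,3-dipolar cycloaddition of a diazo compound to an alkene.

Which bonds must change on the way to the product? Two bonds form, C9-C2 and N6-C7. C2-C7 drops to a single bond, and C9-N8 drops to a single bond as well. In the product, C9, N8, N6, C7 and C2 stand in one ring, with the acetyl group on C9 and both the methyl group and the phenoxy group on C7.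

Where do the structures come from? The saddle point and the minima on both sides were optimised at B3LYP-D3(BJ)/def2-SVP, and every other level here is a single point on those geometries. At the saddle point the reacting atoms form a ring of five atoms, and the carbonyl group on C9 stands s-trans.

How high is the barrier at the level of the geometry, and what do the other levels give for this one saddle point? Unless the sentence names something else, read every energy as electronic energy at B3LYP-D3(BJ)/def2-SVP in the gas phase and every barrier as measured from the separated molecules. The saddle point stands at the top of a 19.2 kcal/mol barrier in electronic energy above the separated molecules at B3LYP-D3(BJ)/def2-SVP in the gas phase. A change of functional at the same basis set gives an 18.4 kcal/mol barrier in electronic energy above the separated molecules at PBE0-D3(BJ)/def2-SVP//B3LYP-D3(BJ)/def2-SVP in the gas phase. A change of basis set then leads to a 20.9 kcal/mol barrier in electronic energy above the separated molecules at PBE0-D3(BJ)/def2-TZVP//B3LYP-D3(BJ)/def2-SVP in the gas phase. The remaining level of the four brings a 23.0 kcal/mol barrier in electronic energy above the separated molecules at ωB97X-D/6-311+G(d,p)//B3LYP-D3(BJ)/def2-SVP in the gas phase.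

What do the same four levels give for the step as a whole? The ring closure comes out with a reaction energy of -26.8 kcal/mol in electronic energy between the separate, relaxed molecules of the two sides at B3LYP-D3(BJ)/def2-SVP in the gas phase. Next stands a reaction energy of -34.4 kcal/mol in electronic energy between the separate, relaxed molecules of the two sides at PBE0-D3(BJ)/def2-SVP//B3LYP-D3(BJ)/def2-SVP in the gas phase. The change of basis set brings a reaction energy of -29.8 kcal/mol in electronic energy between the separate, relaxed molecules of the two sides at PBE0-D3(BJ)/def2-TZVP//B3LYP-D3(BJ)/def2-SVP in the gas phase. The remaining level gives a reaction energy of -31.5 kcal/mol in electronic energy between the separate, relaxed molecules of the two sides at ωB97X-D/6-311+G(d,p)//B3LYP-D3(BJ)/def2-SVP in the gas phase.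

How far does each barrier lie from the value at the level of the geometry? Set against B3LYP-D3(BJ)/def2-SVP, PBE0-D3(BJ)/def2-SVP//B3LYP-D3(BJ)/def2-SVP moves the barrier, counted from the separated molecules, by 0.8 kcal/mol: the two values count as about the same; both barriers are in electronic energy in the gas phase. For the change of basis set, set against B3LYP-D3(BJ)/def2-SVP, PBE0-D3(BJ)/def2-TZVP//B3LYP-D3(BJ)/def2-SVP raises the barrier, counted from the separated molecules, by 1.7 kcal/mol; both barriers are in electronic energy in the gas phase. For the remaining level, set against B3LYP-D3(BJ)/def2-SVP, ωB97X-D/6-311+G(d,p)//B3LYP-D3(BJ)/def2-SVP raises the barrier, counted from the separated molecules, by 3.8 kcal/mol; both barriers are in electronic energy in the gas phase.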